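A: Start from the drawing, `COC/[CH:3]=[CH:4]/[CH2:6][N:5]=[N+:7]=[N-:9]>>COC[C@H:3]([CH:4]=[CH2:6])[N:9]=[N+:7]=[N-:5]`. C3 carries a methoxymethyl group and a hydrogen and is doubly bonded to C4. C4 carries a hydrogen and is joined to C6, a methylene carbon. C6 holds the azide through N5, with N7 in the middle of the nitrogen chain and N9 at its free end.

B: Which bonds have to change?

A: N9-C3 forms and N5-C6 breaks. C6-C4 rises to a double bond, and C4-C3 drops to a single bond. In the product, C3 bears its hydrogen, the methoxymethyl group, a vinyl group and the azide, and N5 is the free end of the nitrogen chain.

As drawn, from left to right, this step is a [3,3]-sigmatropic shift of an allylic azide (Winstein rearrangement).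

B: One new bond and one lost bond, at opposite ends of the molecule. What are their lengths at the two ends of the path?

A: The starting azide has N5-C6 at 1.48 Å at the reactant end of the path, and the rearranged azide has N9-C3 at 1.49 Å at the product end of the path.

B: And at the saddle point?

A: The optimised structure has N9-C3 at 2.12 Å and N5-C6 at 2.13 Å at the transition state.

B: Now bond orders: the charges are IAO charges and the bond orders are of Wiberg's kind, in the IAO basis, at B3LYP-D3(BJ)/def2-SVP. How far has each of these two bonds come?

A: In the calculation, N9-C3 has made 37% of its change in bond order at the transition state, and N5-C6 has made 64% of its change in bond order. Put side by side, at the transition state, N9-C3 is less advanced than N5-C6.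

B: Where does that place the saddle point between the two ends?

A: The saddle point is central, and the two forming and breaking bonds have made 51% of their change in bond order on average at the transition state. The path runs in one stage.

B: What do the carbon chain and the nitrogen chain look like at that point?

A: The carbons show a C6-C4 bond order of 1.50 at the transition state and a C4-C3 bond order of 1.43. The nitrogens show an N7-N9 bond order of 1.89 and an N5-N7 bond order of 1.92.

B: Does charge move on the two nitrogen ends?

A: N9 goes from a charge of -0.20 e on N9 at the reactant end of the path to a charge of -0.32 e on N9 at the transition state. N5 goes from a charge of -0.30 e on N5 at the reactant end of the path to a charge of -0.29 e on N5 at the transition state.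

B: How high is the pass?

A: For the energies, what follows is free energy (low modes after Grimme, 1 atm) at ωB97M-V/def2-TZVP on geometries from B3LYP-D3(BJ)/def2-SVP in the gas phase wherever nothing else is named, with each barrier counted from the minimum at the reactant end of the path. On that footing, the calculation gives a 25.4 kcal/mol barrier in free energy (low modes after Grimme, 1 atm) above the minimum at the reactant end of the path at ωB97M-V/def2-TZVP//B3LYP-D3(BJ)/def2-SVP in the gas phase.

B: What does a continuum medium do to it?

A: Going from the gas phase to the SMD (solvation model based on density) continuum model of acetonitrile at B3LYP-D3(BJ)/def2-SVP, in electronic energy, lowers the barrier, counted from the reactant at its lowest located minimum, by 1.4 kcal/mol.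

B: And where does the step end, at `C=C[C@@H](COC)N=[N+]=[N-]`?

A: The step ends with a 0.2 kcal/mol reaction energy in free energy (low modes after Grimme, 1 atm) between the minima at the two ends of the path at ωB97M-V/def2-TZVP//B3LYP-D3(BJ)/def2-SVP in the gas phase.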